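`C[Si](C)(C)C[C:5]1=[N:9][C@H:2](C)[CH2:8]1`

The bonds that change are C8-C2, C8-C5, N9-C2 and C5-N9, in the reaction `C[Si](C)(C)C[C:5]1=[N:9][C@H:2](C)[CH2:8]1>>C[Si](C)(C)C[C:5](=[CH2:8])/[N:9]=[CH:2]\C`. The step drawn here, read from left to right, is a four-electron ring opening of a 1-azetine. The reactant is `C[C@@H:2]1[CH2:8][C:5](C[Si](C)(C)C)=[N:9]1`. It holds a four-membered ring of three carbon atoms and one nitrogen atom, joined in the sequence C5, N9, C2, C8 and back to C5. Within that ring C5 and N9 share the one double bond, and the other three ring bonds are single. C5 bears a trimethylsilylmethyl group, whose methylene carbon links C5 to a silicon atom with three methyl groups on it, and C5 carries no hydrogen atom. N9 has no substituent beyond its two ring neighbours. C2, the stereocentre of the reactant, lies between N9 and C8 and bears one methyl group and one hydrogen atom. C8 is a ring methylene, bonded to C2 and C5 and bearing two hydrogen atoms. The product is `[CH2:8]=[C:5](C[Si](C)(C)C)/[N:9]=[CH:2]\C`, an open chain with no ring. C8-C2 breaks, and no new connection between atoms forms. C8-C5 rises to a double bond, N9-C2 rises to a double bond, and C5-N9 drops to a single bond. C8 now ends the chain as a terminal methylene on C5, and C2 is a trigonal carbon bearing its methyl group and its hydrogen atom, with no stereocentre left. As drawn, C5 and the methyl group on C2 stand on the same side of the new double bond to N9. Electronic energies in the gas phase, barriers from the reactant at its lowest located minimum; both levels on geometries from B3LYP-D3(BJ)/def2-SVP. 38.5 kcal/mol at B3LYP/def2-SVP, 38.2 kcal/mol at B3LYP-D3(BJ)/def2-SVP: this step's barrier moves by -0.3 kcal/mol between the two. The class's own record, 328 steps computed alike: a median move of -0.3 kcal/mol, eight of ten from -1.3 kcal/mol to +0.3 kcal/mol: this step lies inside that span. The class's median move, -0.3 kcal/mol, is small: what counts on a next step of this class computed alike is the allowance: the barrier at B3LYP/def2-SVP with the median added came within 1.0 kcal/mol of the barrier at B3LYP-D3(BJ)/def2-SVP in eight of ten or more of these steps. For this step too the sum came within the allowance: 38.2 kcal/mol, 0.0 kcal/mol from its barrier at B3LYP-D3(BJ)/def2-SVP.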